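Two bonds form in `C1CC1[N+:9](=[CH2:2])[O-:4].C[N:7]=[CH2:3]>>C[N:7]1[O:4][N:9](C2CC2)[CH2:2][CH2:3]1`: C2-C3 and O4-N7. C2-N9 drops to a single bond, and C3-N7 drops to a single bond. N9 carries the cyclopropyl group, a positive formal charge, a double bond to C2 and a single bond to O4, which bears the negative formal charge. N7 carries a methyl group and a double bond to C3. The product `CN1CCN(C2CC2)O1` holds a five-membered ring of two carbons, two nitrogens and one oxygen, with the oxygen between the two nitrogens, and it has no formal charges.

As drawn, from left to right, this step is a 1,3-dipolar cycloaddition of a nitrone to an imine. This way round is computed here as a rival to the other one; whether partners of these two kinds take it in an experiment is not said here. The transition state treated in the calculation has the exo shape.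

Several things are open. How high does the saddle point stand? From which starting point is that height counted? How does it respond to a change of level on the same geometries? And where does the path end?

The height comes now. Unless something else is named, an energy here is an electronic energy at ωB97M-V/def2-TZVP on geometries from B3LYP-D3(BJ)/def2-SVP in the gas phase, and a barrier is counted from the separated molecules. For these two molecules, the step has a barrier of 19.5 kcal/mol in electronic energy above the separated molecules at ωB97M-V/def2-TZVP//B3LYP-D3(BJ)/def2-SVP in the gas phase.

Is there a second place to start the count? The two partners also form a complex, a minimum at the reactant end of the path. This second start gives the step a barrier of 23.4 kcal/mol in electronic energy above the complex of the two partners at ωB97M-V/def2-TZVP//B3LYP-D3(BJ)/def2-SVP in the gas phase.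

How far apart do the two zeros lie? Counted from the complex of the two partners the barrier in electronic energy at B3LYP-D3(BJ)/def2-SVP in the gas phase is 6.5 kcal/mol higher than counted from the separated molecules. One caution: in a basis of this size each partner borrows the other's basis functions once the two are close, which lowers the complex and the transition state by a few kcal/mol against the separated molecules (basis-set superposition).

Now the geometries stay as they are and only the energy method changes. What does each method give for the same saddle point? On the geometries optimised at B3LYP-D3(BJ)/def2-SVP, the saddle point's and those of the minima on both sides, the barrier in electronic energy above the separated molecules in the gas phase comes to 12.5 kcal/mol at B3LYP-D3(BJ)/def2-SVP, 12.2 kcal/mol at B3LYP-D3(BJ)/6-31G(d), 15.0 kcal/mol at PBE0-D3(BJ)/def2-TZVP and 19.5 kcal/mol at ωB97M-V/def2-TZVP.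

How does each shift look beside the energy of the geometry's own level? In the first comparison, set against B3LYP-D3(BJ)/def2-SVP, B3LYP-D3(BJ)/6-31G(d)//B3LYP-D3(BJ)/def2-SVP moves the barrier, counted from the separated molecules, by 0.3 kcal/mol, which counts as about the same, both in electronic energy in the gas phase. In the second comparison, set against B3LYP-D3(BJ)/def2-SVP, PBE0-D3(BJ)/def2-TZVP//B3LYP-D3(BJ)/def2-SVP raises the barrier, counted from the separated molecules, by 2.5 kcal/mol, both in electronic energy in the gas phase.

Where does the step lead, once the ring has closed?

The calculation finds a reaction energy in electronic energy between the minima at the two ends of the path at B3LYP-D3(BJ)/def2-SVP in the gas phase that comes to 8.5 kcal/mol.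

The step has a reaction energy in electronic energy between the minima at the two ends of the path at ωB97M-V/def2-TZVP//B3LYP-D3(BJ)/def2-SVP in the gas phase that comes to 3.6 kcal/mol.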